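The bonds to make and to break are read off this drawing: `N#C[C:9]1=[CH:4][CH:6]=[CH:5]C1.N#C[C:2]#[CH:3]>>N#C[C@:9]12C[C@H:5]([CH:6]=[CH:4]1)[CH:3]=[C:2]2C#N`. The step drawn here, read from left to right, is a Diels-Alder reaction with an alkyne as the dienophile.

Two new single bonds have to be made, C9-C2 and C5-C3, and multiple bonding is given up in three places: C9-C4, C6-C5 and C2-C3. The diene is a five-membered carbon ring. C9 and C4 share one of its double bonds, C6 and C5 share the other, and C4-C6 is the single bond that links the two. The fifth ring atom is an unlabelled methylene carbon, joined to both C5 and C9. C9 carries a cyano group, while C4, C6 and C5 each carry one hydrogen.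

The alkyne has its triple bond between C2 and C3. C2 carries a cyano group and C3 carries a hydrogen. The new bond C9-C2 therefore joins the two carbons that bear cyano groups, and the new bond C5-C3 joins two carbons that bear hydrogen.

At the saddle point the reacting atoms C9, C4, C6, C5, C3 and C2 form a ring of six atoms. In the same step, C9-C4 drops to a single bond, C6-C5 drops to a single bond, C4-C6 rises to a double bond, and C2-C3 drops to a double bond.

The product is a bridged bicyclic compound with seven ring carbons. C9 and C5 are its bridgeheads, linked by the methylene carbon, by the C4-C6 double bond and by the C2-C3 double bond. C9 now bears a cyano group and no hydrogen, C5 keeps its hydrogen, and the two cyano groups stand on neighbouring carbons.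

The geometries come from B3LYP-D3(BJ)/def2-SVP; the barriers, electronic energies in the gas phase, count from the separated molecules. 13.5 kcal/mol at B3LYP-D3(BJ)/def2-SVP, 20.4 kcal/mol at ωB97M-V/def2-TZVP: this step's barrier moves by +6.9 kcal/mol between the two. The 78 steps of its class computed alike show +5.5 kcal/mol in the median for that change, eight of ten between +3.9 kcal/mol and +7.8 kcal/mol: this step lies inside that span. What to allow for on a next step of this class computed alike: 2.3 kcal/mol around the barrier at B3LYP-D3(BJ)/def2-SVP with the class's median added, as in eight of ten or more of these steps. Tried on this step: 19.0 kcal/mol expected, 20.4 kcal/mol found at ωB97M-V/def2-TZVP: off by 1.4 kcal/mol, inside the allowance.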